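The bonds to be made and broken are named by the atom labels of the reaction as drawn: `C[C:7](=O)[O:1]/[C:4](C)=[CH:5]\[C:9](c1ncco1)=[O:3]>>C[C:7](=O)[O:3]/[C:9](c1ncco1)=[CH:5]\[C:4](C)=[O:1]`. As drawn, from left to right, this step is a 1,5-shift of an acyl group between the two oxygens of an enol ester of a 1,3-dicarbonyl compound. O3-C7 is the bond to be made and O1-C7 the bond to be broken. In the reactant, an acetyl group is bonded through its carbonyl carbon C7 to O1, and O1 is bonded to C4. C4 carries a methyl group and is joined by a double bond to C5, which bears one hydrogen. A single bond joins C5 to C9. C9 is a ketone carbon: it carries O3 as its carbonyl oxygen and, as its other substituent, an oxazole ring, attached through the ring carbon that lies between the ring nitrogen and the ring oxygen. This five-membered ring holds none of the labelled atoms, and its bonds are the same on both sides of the reaction as drawn. In the same step, O3-C7 forms and O1-C7 breaks, and C7 keeps its methyl group and its carbonyl oxygen. Along the chain between the two oxygens, C4-O1 rises to a double bond, C5-C4 drops to a single bond, C9-C5 rises to a double bond and O3-C9 drops to a single bond. The product is new at both ends of that chain: C4 is now a ketone carbon with O1 as its carbonyl oxygen, and O3 now bears the acetyl group, on a C9 that still carries the oxazole ring. Both barriers count from the reactant at its lowest located minimum, at B3LYP-D3(BJ)/def2-SVP in the gas phase, with geometries and harmonic frequencies of that level; in this class one molecule passes through the saddle point. Zero-point energy is what a molecule's vibrations keep at absolute zero; a barrier takes in its change from starting point to saddle point. 13.5 kcal/mol in electronic energy, 12.8 kcal/mol with zero-point energy: a correction of -0.7 kcal/mol. 213 reactions counted for the class: a median correction of -0.5 kcal/mol, four in five between -0.9 kcal/mol and -0.3 kcal/mol. A margin of 0.4 kcal/mol around the electronic barrier less 0.5 kcal/mol took in at least four in five of these reactions: keep it for a further reaction. For this reaction the median correction gives 13.0 kcal/mol, the computed barrier 12.8 kcal/mol: a gap of 0.2 kcal/mol, inside the margin.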